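`FC(F)[C:3]#[N+:6][S-:8].C[C:9](C)=[CH:7]C=O>>C[C:9]1(C)[C:3](C(F)F)=[N:6][S:8][C@H:7]1C=O`

`FC(F)[C:3]#[N+:6][S-:8].C[C:9](C)=[CH:7]C1CC1>>C[C:9]1(C)[C:3](C(F)F)=[N:6][S:8][C@@H:7]1C1CC1`

The pair shown is made of two reactions of a single class: from left to right as drawn, a 1,3-dipolar cycloaddition of a nitrile sulfide to an alkene each time.

One group is changed: on C7, the formyl member carries a formyl group and the cyclopropyl member a cyclopropyl group. Each left-hand side holds two molecules. One is the nitrile sulfide, with a difluoromethyl group on C3, a formal plus charge on N6 and a formal minus charge on S8. The other is an alkene with a C9-C7 double bond; C9 bears two methyl groups, and C7 bears one hydrogen and the changed group. Each right-hand side is a single molecule with a five-membered ring. Its ring atoms, in order, are C9, C3, N6, S8 and C7. In both members, the right-hand side has two bonds that the left-hand side lacks: C3-C9 and S8-C7. C9-C7 drops to a single bond. C3-N6, triple on the left-hand side, is double on the right-hand side, and the formal charges are gone. The changed group sits directly on C7, an atom whose bonds change: on the left-hand side C7 is an alkene carbon, and on the right-hand side it is a ring carbon bonded to S8 and C9.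

The four reaction energies are electronic energies, computed for the gas phase; either member's reaction energy is a difference between the separate, relaxed molecules of the two sides: right-hand side less left-hand side; structures are not part of the comparison: reactants and products are those optimised at B3LYP-D3(BJ)/def2-SVP for both levels; two reaction energies within 1.0 kcal/mol of each other are too close to call; otherwise the more negative one is named as the lower.

At B3LYP-D3(BJ)/def2-SVP, -46.3 kcal/mol is computed as the reaction energy of the formyl member, -52.2 kcal/mol as that of the cyclopropyl member: the cyclopropyl member is lower in reaction energy by 5.9 kcal/mol.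

The formyl member's reaction energy at ωB97M-V/def2-TZVP amounts to -56.6 kcal/mol, the cyclopropyl member's to -60.6 kcal/mol; the cyclopropyl member's reaction energy is the lower of the two, by 4.0 kcal/mol.

Subtracting the formyl member's reaction energy from the cyclopropyl member's gives the energy of a formal exchange: the cyclopropyl member's reaction forwards, the formyl member's backwards.

The step from B3LYP-D3(BJ)/def2-SVP to ωB97M-V/def2-TZVP changes the reaction energy of the formyl member by -10.3 kcal/mol and that of the cyclopropyl member by -8.4 kcal/mol; that takes the difference from -5.9 kcal/mol to -4.0 kcal/mol: a change of 1.9 kcal/mol.

From 621 reactions of this class 1,131 pairs were formed and counted: signs aside, the median is 7.4 kcal/mol for a reaction energy's shift and 0.5 kcal/mol for a difference's change, and 1.1 kcal/mol bounds the change in eight pairs out of ten; a lower member is named at B3LYP-D3(BJ)/def2-SVP in 879 pairs; at ωB97M-V/def2-TZVP that member stays lower in 798, gives way in none, and the call is too close in 81; this pair was itself counted.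

If a further pair from the class is to be judged, the difference at B3LYP-D3(BJ)/def2-SVP serves as the estimate at ωB97M-V/def2-TZVP, to within 1.1 kcal/mol eight times out of ten; in 798 of the 879 ranked pairs the lower member stays the same; the 0.5 kcal/mol of a difference compares with 7.4 kcal/mol for a reaction energy on its own: at least double; whether either level is right in itself, these counts do not say.

Carried over unchanged, this pair's difference would be off by 1.9 kcal/mol, outside the 1.1 kcal/mol allowed; at B3LYP-D3(BJ)/def2-SVP as at ωB97M-V/def2-TZVP, the lower reaction energy belongs to the cyclopropyl member.

How often such an estimate holds was counted on some computed cases of the class; for further cases it may hold less often.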